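In `FC(F)(F)OC[C:7](=[O+:9][O-:4])[CH2:5]OC(F)(F)F>>FC(F)(F)OC/[C:7]([O:9][OH:4])=[CH:5]\OC(F)(F)F`, the carbon C7 bears two methylene groups, each of which carries a trifluoromethoxy group, and its third substituent is the oxygen O9. O9 is double-bonded to C7 and single-bonded to the end oxygen O4, with the formal positive charge on O9 and the formal negative charge on O4. One methylene carbon is labelled C5, and H5 is one of its two hydrogens, with the trifluoromethoxy oxygen as a further neighbour on C5. The step drawn here, read from left to right, is a 1,4-shift of a hydrogen from the syn alkyl group of a carbonyl oxide to its end oxygen. The reacting atoms are H5, C5, C7, O9 and O4, and the two ends of the shift, C5 and O4, are linked through C7 and O9. H5-O4 forms and H5-C5 breaks in the same step. C5-C7 rises to a double bond, and C7-O9 drops to a single bond. Both formal charges are gone in the product `[OH:4][O:9]/[C:7](=[CH:5]/OC(F)(F)F)COC(F)(F)F`, a vinyl hydroperoxide: C7 now bears a hydroperoxy group through O9, with the former H5 on O4, and C5 holds a single hydrogen beside its trifluoromethoxy group. The new double bond is drawn with that trifluoromethoxy group on the same side as the remaining methylene group of C7. Electronic energies in the gas phase, barriers from the reactant at its lowest located minimum; both levels on geometries from B3LYP-D3(BJ)/def2-SVP. From B3LYP-D3(BJ)/def2-SVP to ωB97M-V/def2-TZVP this step's barrier goes from 15.6 kcal/mol to 15.4 kcal/mol: by -0.2 kcal/mol. The median move among 63 steps of its class computed alike is 0.0 kcal/mol; eight of ten moves range from -0.9 kcal/mol to +0.8 kcal/mol: this step lies inside that span. At 0.0 kcal/mol the class's median move adds little, so the allowance matters most; the class's median added to the barrier at B3LYP-D3(BJ)/def2-SVP estimates the barrier at ωB97M-V/def2-TZVP for a next step computed alike, 0.9 kcal/mol being the allowance: eight of ten or more of the steps counted came within the allowance. By themselves this step's two barriers differ by 0.2 kcal/mol; the sum with the median is 15.6 kcal/mol, 0.2 kcal/mol the distance left: within the allowance. This step belongs to the 63 steps counted.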